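The 2-furyl member: `FC(F)(F)[C:8]1=[C:6](C(F)(F)F)[C@@:7]2(c3ccco3)O[C@@H:1]1[CH:4]=[CH:3]2>>FC(F)(F)[c:8]1[c:6](C(F)(F)F)[c:7](-c2ccco2)o[cH:1]1.[CH:3]#[CH:4]`. The 3-fluorophenyl member: `Fc1cccc([C@:7]23O[C@H:1]([CH:4]=[CH:3]2)[C:8](C(F)(F)F)=[C:6]3C(F)(F)F)c1>>Fc1cccc(-[c:7]2o[cH:1][c:8](C(F)(F)F)[c:6]2C(F)(F)F)c1.[CH:3]#[CH:4]`.

The two reactions shown share their class: either one, taken from left to right as drawn, is a retro-Diels-Alder loss of an alkyne from a 7-oxanorbornadiene to a furan.

The single change between the two structures is the group on C7: a 2-furyl ring in the 2-furyl member, a 3-fluorophenyl ring in the 3-fluorophenyl member. Left-hand side of each: one bicyclic molecule. C7 and C1 are its bridgeheads, and three bridges join them: an oxygen atom, the pair C3 and C4, and the pair C6 and C8, each pair linked by a double bond. Right-hand side of each: two separate molecules, a furan, whose five-membered ring runs through the oxygen, C7, C6, C8 and C1, and acetylene, made of C3 and C4. In both members, C7-C3 and C1-C4 break. No new pair of atoms is joined on the right-hand side. C4-C3 rises to a triple bond, C6-C8 drops to a single bond, and C7-C6 and C8-C1 gain double-bond character in the furan ring. The changed group sits directly on C7. On the left-hand side that puts it on an atom of the breaking bond C7-C3. On the right-hand side it stands on the furan carbon next to the oxygen and C6. C1-C4 is further off: C1 is two bonds away from C7 through the oxygen.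

The reaction energies compared are electronic ones, from the single level B3LYP-D3(BJ)/def2-SVP; the structures of reactants and products were optimised once, in the gas phase, and both media use them; both reaction energies are defined alike: the difference between the separate, relaxed molecules of the two sides, with the left-hand side subtracted; reaction energies are ranked with their signs, the more negative being the lower, and not ranked at 1.0 kcal/mol or less apart.

The 2-furyl member has a reaction energy of 11.1 kcal/mol in the gas phase, the 3-fluorophenyl member one of 12.1 kcal/mol: a difference of 1.0 kcal/mol, too close to call.

In a conductor-like polarizable continuum model of acetonitrile the 2-furyl member shows a reaction energy of 9.1 kcal/mol, the 3-fluorophenyl member one of 10.6 kcal/mol; the two differ by 1.5 kcal/mol, with the 2-furyl member the lower.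

On paper, the 3-fluorophenyl member's reaction forwards and the 2-furyl member's backwards add up to an exchange, whose energy is the 3-fluorophenyl member's reaction energy less the 2-furyl member's.

Putting the conductor-like model of acetonitrile in place of the gas phase shifts the 2-furyl member's reaction energy by -2.0 kcal/mol and the 3-fluorophenyl member's by -1.5 kcal/mol: the difference goes from +1.0 kcal/mol to +1.5 kcal/mol, a change of 0.5 kcal/mol.

In this class, where 202 pairs of 157 reactions are counted, this change of medium shifts a reaction energy by 1.0 kcal/mol and the difference within a pair by 0.4 kcal/mol, median sizes; in eight pairs out of ten the difference changes by at most 0.8 kcal/mol; ranking is possible in the gas phase for 108 pairs: in the conductor-like model of acetonitrile the ranking comes out the same in 99, opposite in none, too close to call in 9; the pairs counted for the class include this pair.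

Given a further pair from this class, the difference in the conductor-like model of acetonitrile can be put equal to the one in the gas phase, a rule that is off by 0.8 kcal/mol or less eight times out of ten; the ranking is kept in 99 of 108 ranked pairs; a difference changes by 0.4 kcal/mol in the median, a reaction energy on its own shifts by 1.0 kcal/mol: at least twice as much; what is measured is the change of medium, not the error of the continuum model.

This pair's own difference changes by 0.5 kcal/mol between the two settings, within the rule's 0.8 kcal/mol; and a ranking is possible in the conductor-like model of acetonitrile (the 2-furyl member lower) but not in the gas phase.

How often such an estimate holds was counted on some computed cases of the class; for further cases it may hold less often.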